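In `Clc1ccccc1-c1cnc[c:4]([N:1]=[N+:2]=[N-:6])[n:3]1>>Clc1ccccc1-c1cnc[c:4]2[n:1][n:2][n:6][n:3]12`, one bond has to be made, N3-N6, and none is drawn as breaking. N3 is the ring nitrogen bonded to C4, and C4 carries the azide chain N1, N2, N6, with N6 as its far end. The same N3 is also bonded to the ring carbon that bears the chlorophenyl group. In the reactant the formal charges stand on N2, positive, and N6, negative; the product is drawn with neither. The walk from N3 through C4, N1, N2 and N6 ends at N3 again once N3-N6 exists, so the new bond closes a ring. Drawn as a whole, the product has a five-membered ring fused to a six-membered ring. As drawn, from left to right, this step is an azide-tetrazole ring closure.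

How high is the saddle point between these two structures? From which point is that height counted? How far does the number move when the level of theory or the medium changes? And where does the step end relative to its start?

Unless the sentence names something else, read every energy as electronic energy at ωB97M-V/def2-TZVP on geometries from B3LYP-D3(BJ)/def2-SVP in the gas phase and every barrier as measured from the reactant at its lowest located minimum. The saddle point of this step presents a barrier that comes to 20.9 kcal/mol above the reactant at its lowest located minimum, in electronic energy at ωB97M-V/def2-TZVP//B3LYP-D3(BJ)/def2-SVP in the gas phase. One molecule takes part in this step, so the zero of the count is a state of that molecule. The reactant at its lowest located minimum is one such zero, and the minimum at the reactant end of the path is another. Counted from that end of the path, the same saddle point shows a barrier that comes to 20.8 kcal/mol above the minimum at the reactant end of the path, in electronic energy at ωB97M-V/def2-TZVP//B3LYP-D3(BJ)/def2-SVP in the gas phase.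

The next comparison keeps the geometries fixed and changes the level of the energy. On the geometries optimised at B3LYP-D3(BJ)/def2-SVP, the saddle point's and those of the minima on both sides, the barrier in electronic energy above the reactant at its lowest located minimum in the gas phase comes to 21.4 kcal/mol at B3LYP-D3(BJ)/def2-SVP, 19.3 kcal/mol at B3LYP/6-31G(d), 21.6 kcal/mol at M06-2X/6-31G(d), 23.1 kcal/mol at ωB97X-D/def2-SVP and 20.9 kcal/mol at ωB97M-V/def2-TZVP. Each shift that comes now is counted against the level of the geometries themselves. In electronic energy in the gas phase, the change from B3LYP-D3(BJ)/def2-SVP to B3LYP/6-31G(d)//B3LYP-D3(BJ)/def2-SVP lowers the barrier, counted from the reactant at its lowest located minimum, by 2.1 kcal/mol. In electronic energy in the gas phase, the change from B3LYP-D3(BJ)/def2-SVP to M06-2X/6-31G(d)//B3LYP-D3(BJ)/def2-SVP moves the barrier, counted from the reactant at its lowest located minimum, by 0.2 kcal/mol: the two values count as about the same. In electronic energy in the gas phase, the change from B3LYP-D3(BJ)/def2-SVP to ωB97X-D/def2-SVP//B3LYP-D3(BJ)/def2-SVP raises the barrier, counted from the reactant at its lowest located minimum, by 1.7 kcal/mol.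

The last comparison concerns the surroundings: two solvents, each treated with two continuum models. At B3LYP-D3(BJ)/def2-SVP, in electronic energy, a conductor-like polarizable continuum model of acetonitrile in place of the gas phase moves the barrier, counted from the reactant at its lowest located minimum, by 1.0 kcal/mol: the two values count as about the same. At B3LYP-D3(BJ)/def2-SVP, in electronic energy, the SMD (solvation model based on density) continuum model of acetonitrile in place of the gas phase lowers the barrier, counted from the reactant at its lowest located minimum, by 1.9 kcal/mol. At B3LYP-D3(BJ)/def2-SVP, in electronic energy, a conductor-like polarizable continuum model of toluene in place of the gas phase moves the barrier, counted from the reactant at its lowest located minimum, by 0.5 kcal/mol: the two values count as about the same. At B3LYP-D3(BJ)/def2-SVP, in electronic energy, the SMD (solvation model based on density) continuum model of toluene in place of the gas phase lowers the barrier, counted from the reactant at its lowest located minimum, by 1.2 kcal/mol.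

There remains the end of the path, where the new ring stands complete. The step shows a reaction energy that comes to 3.8 kcal/mol between the minima at the two ends of the path, in electronic energy at B3LYP-D3(BJ)/def2-SVP in the gas phase. The step also has a reaction energy that comes to -2.0 kcal/mol between the minima at the two ends of the path, in electronic energy at ωB97M-V/def2-TZVP//B3LYP-D3(BJ)/def2-SVP in the gas phase.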